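`CC(=O)N(C)c1ccc(-[c:1]2[n:2][n:7][n:9](C)[n:8]2)o1`

The bonds to be broken are C1-N2 and N9-N7, in this reaction as drawn: `CC(=O)N(C)c1ccc(-[c:1]2[n:2][n:7][n:9](C)[n:8]2)o1>>CC(=O)N(C)c1ccc([C:1]#[N+:8][N-:9]C)o1.[N:2]#[N:7]`. As drawn, from left to right, this step is a loss of dinitrogen from a 2-substituted tetrazole to a nitrile imine.

The left-hand molecule has two five-membered rings joined by a single bond. One is the tetrazole ring, made of C1 and the four nitrogens N2, N7, N9 and N8, in that order round the ring, with N8 closing back on C1. The other is a furan ring with one oxygen, and C1 is attached to one of the two carbons next to that oxygen. The other carbon next to the oxygen bears an amide nitrogen, which carries a methyl group and an acetyl group. In the tetrazole ring, N9 bears a methyl group, while N2, N7 and N8 bear no substituent.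

The right-hand side has two separate molecules. One is dinitrogen, made of N2 and N7 alone, drawn with a triple bond between them. The other is the nitrile imine, which holds all the remaining atoms. Its reacting end is an open chain on the furan carbon: C1 is drawn with a triple bond to N8, N8 with a single bond to N9, and N9 carries the methyl group. N8 has a formal plus charge and N9 a formal minus charge, and the molecule is neutral overall. The drawing shows no new bond between atoms that were not already neighbours in the tetrazole ring.

By reaction energy is meant the difference between the separate, relaxed molecules of the two sides; both levels are run on one set of geometries, from B3LYP-D3(BJ)/def2-SVP; the comparison is of electronic energies in the gas phase. From B3LYP/def2-SVP to B3LYP-D3(BJ)/def2-SVP this step's reaction energy goes from 19.9 kcal/mol to 23.8 kcal/mol, a shift of +3.9 kcal/mol. In this class, with 274 steps counted, shifts run from +2.9 kcal/mol to +4.3 kcal/mol in eight cases of ten, with a median of +3.6 kcal/mol; among those counted, this step lies inside that span. Given a further step of the class, add 3.6 kcal/mol to the value at B3LYP/def2-SVP, and the result estimates its reaction energy at B3LYP-D3(BJ)/def2-SVP, usually to within 0.7 kcal/mol (how far the span above reaches from its median); that margin is on the change of level alone. On this step: 19.9 kcal/mol plus 3.6 kcal/mol gives 23.5 kcal/mol; the value computed at B3LYP-D3(BJ)/def2-SVP is 23.8 kcal/mol; 0.3 kcal/mol apart, inside the margin.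

How often such an estimate holds was counted on some computed cases of the class; for further cases it may hold less often.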